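`CC[C:4]1=[C:8](C(F)(F)F)[O:6][C:1](=[O:3])[C:9]1=[O:7]>>CC[C:4]([C:8](C(F)(F)F)=[O:6])=[C:9]=[O:7].[C-:1]#[O+:3]`

`FC(F)(F)[C:8]1=[C:4](F)[C:9](=[O:7])[C:1](=[O:3])[O:6]1>>[O+:3]#[C-:1].FC(F)(F)[C:8](=[O:6])[C:4](F)=[C:9]=[O:7]`

The two reactions shown share their class: either one, taken from left to right as drawn, is a loss of carbon monoxide from a furan-2,3-dione to an alpha-oxoketene.

An ethyl group on C4 in the ethyl member, a fluorine atom on C4 in the fluoro member: that is the single change between the two structures. The left-hand side of each reaction is one molecule, a five-membered ring of four carbon atoms and one oxygen atom. The right-hand side of each is two molecules, an open-chain ketene and carbon monoxide. The bonds that change are the same in both members. O6-C1 and C1-C9 are gone. C1 and O3 make up the carbon monoxide, in which C1-O3, a double bond on the left-hand side, is a triple bond. O6-C8 rises to a double bond, giving a carbonyl group at C8. C9-C4 rises to a double bond, and C4, C9 and O7 form the ketene unit. C4-C8 drops to a single bond. The varied group sits on C4 on both sides: on the left-hand side on a ring carbon between C8 and C9, on the right-hand side on the ketene carbon bonded to C8. That places it on an atom whose bonds change, and next to C9, whose bond to C1 is gone.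

Only the kind of energy changes; level and medium stay B3LYP-D3(BJ)/def2-SVP and the gas phase; for both members the reaction energy is taken between the separate, relaxed molecules of the two sides, right-hand side less left-hand side; lower means more negative or less positive, and a lower member is named only where the two differ by more than 1.0 kcal/mol; the four numbers rest on the structures optimised at B3LYP-D3(BJ)/def2-SVP, on which the harmonic frequencies are computed at the same level; each free energy is that of ideal gases at 1 atm and 298.15 K; two product molecules have more free motion than the one reactant had, and only the free energy counts that gain of entropy. The ethyl member has a reaction energy of 18.4 kcal/mol in electronic energy, the fluoro member one of 25.0 kcal/mol: the ethyl member is lower in reaction energy by 6.6 kcal/mol. Taken in free energy, the reaction energy is 2.7 kcal/mol in the ethyl member's case and 9.5 kcal/mol in the fluoro member's, so that the ethyl member lies 6.8 kcal/mol lower. The difference, the fluoro member's reaction energy less the ethyl member's, is what a formal exchange would cost or give: the fluoro member's reaction forwards together with the ethyl member's backwards. The shifts from electronic energy to free energy are -15.7 kcal/mol (the ethyl member) and -15.5 kcal/mol (the fluoro member); the difference was +6.6 kcal/mol and becomes +6.8 kcal/mol: a change of 0.2 kcal/mol. From 235 reactions of this class 341 pairs were formed and counted: a reaction energy shifts by 15.7 kcal/mol in the median, a difference by 0.3 kcal/mol (sizes only); eight in ten differences change by 0.6 kcal/mol at most; a lower member is named in electronic energy in 196 pairs; in free energy that member stays lower in 188, gives way in none, and the call is too close in 8; that count includes this pair. On a further pair from this class, the difference in electronic energy serves as the estimate in free energy, to within 0.6 kcal/mol eight times out of ten; the lower member stays the lower in 188 of 196 pairs that can be ranked; one reaction energy alone shifts by 15.7 kcal/mol in the median, at least double the 0.3 kcal/mol of a difference; the 0.6 kcal/mol reflects how the differences scatter, not how accurate the harmonic treatment is. Held against that rule, this pair's difference changes by 0.2 kcal/mol, within the rule's 0.6 kcal/mol; in electronic energy as in free energy, the lower reaction energy belongs to the ethyl member.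

How often such an estimate holds was counted on some computed cases of the class; for further cases it may hold less often.

With the geometries unchanged, a better level, ωB97M-V/def2-TZVP, gives electronic reaction energies of +11.7 kcal/mol for the ethyl member and +18.0 kcal/mol for the fluoro member. In free energy that makes -4.0 kcal/mol for the ethyl member, which is downhill, not uphill.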